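What could the forecaster see? Only the drawn structures, the list of bonds that change, and the method. It had no geometry and no energy to look at. I put myself in the same seat and read the drawing.

The reactant is `C1O[C@H:1]1[C@H:6]1CN1`. Two three-membered rings are joined by one carbon-carbon bond, C6-C1. One ring holds an oxygen, the other a nitrogen. C1 carries H1. C6 carries H6. The products are `C1N/[C:6]1=[C:1]1/CO1` and `[H][H]`. I tick off the changes. C1-H1 breaks. C6-H6 breaks. H6-H1 forms. C6-C1 rises to a double bond. The reacting atoms are two carbons and two hydrogens, so the transition state holds a ring of four atoms.

Now the forecaster's reasoning. The forecaster reasoned that a four-membered ring of two carbons and two hydrogens is the most demanding arrangement a closed-shell molecule can offer. It reasoned that both hydrogens would have to lean toward each other from one side of the carbon pair. The forecaster thought that the two small rings would add to the cost, since each joining carbon would have to flatten toward an alkene carbon while staying in its ring. It reasoned, mistakenly, that neither the ring oxygen nor the ring nitrogen could help the developing double bond; in fact each sits on a carbon of that bond and can offer it some lone-pair conjugation. The forecaster concluded that the reaction should cost a great deal of energy, and that the barrier should be very high. The forecaster inferred that the transition state should then look like the products. C6-H6 was expected to be stretched beyond a normal single bond. H6-H1 was expected to be only a little longer than in dihydrogen.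

Now I turn to the calculated geometry. In the reactant I find a C6-H6 distance of 1.09 Å in the reactant as the data set optimised it and a C1-H1 distance of 1.10 Å. The saddle point shows lengths of 0.96 Å for H6-H1 and 1.62 Å for C6-H6 and 1.53 Å for C1-H1 at the transition state. On the product side the calculation gives an H6-H1 distance of 0.75 Å in the products as the data set optimised them together.

How far has each bond come? I need a convention for that: charges are IAO charges and bond orders are Wiberg bond orders in the IAO basis, at B3LYP-D3(BJ)/def2-SVP on the data set's geometries. On the two bonds to hydrogen: C6-H6 has made 61% of its change in bond order at the transition state, and C1-H1 has made 57% of its change in bond order. On the new bond: H6-H1 has made 47% of its change in bond order. The bond between the rings appears as C6-C1 with a bond order of 1.34. Over the set, on average the three forming and breaking bonds stand at 55% of their change in bond order. The calculation also gives a synchronicity of 0.93 at the transition state.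

Next the energies. The convention comes ahead of them: the level is B97-D3/def2-mSVP in the gas phase and the energies are given in electronic energy, unless something else is named; a barrier is counted from the reactant as the data set optimised it. The energies at B97-D3/def2-mSVP are those of the data set of Grambow, Pattanaik and Green; the set checked that the motion of the imaginary mode fits the bonds that change and reports no path followed down from the saddle point; bond orders, charges and any energy named at B3LYP-D3(BJ)/def2-SVP are ours, on the data set's geometries. For the forward direction the calculation gives a barrier of 100.9 kcal/mol in electronic energy at B97-D3/def2-mSVP in the gas phase (above the reactant as the data set optimised it). Between the two sides the calculation gives a reaction energy of 49.6 kcal/mol in electronic energy at B97-D3/def2-mSVP in the gas phase (between the two sides as the data set optimised them). For the way back the calculation gives a reverse barrier of 51.3 kcal/mol in electronic energy at B97-D3/def2-mSVP in the gas phase (above the products as the data set optimised them together, as one complex).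

I go through the guesses one at a time. On the height: the blind forecast of 108.0 kcal/mol for the barrier in electronic energy at B97-D3/def2-mSVP in the gas phase (above the reactant as the data set optimised it) came out 7.1 kcal/mol too high. On the look of the saddle point: the blind forecast that the transition state would be late does not hold: this is a central transition state. On the new bond: the blind forecast of 0.98 Å for H6-H1 at the transition state came out 0.02 Å too long, which counts as a hit. On the breaking bond at C6: the forecast of 1.48 Å for C6-H6 came out 0.14 Å too short, which counts as a hit.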